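In `C[C:4](=O)[O:8]/[CH:9]=[CH:2]\[C:7](C1CC1)=[O:5]>>C[C:4](=O)[O:5]/[C:7](C1CC1)=[CH:2]\[CH:9]=[O:8]`, O5-C4 forms. O8-C4 breaks, and the acetyl group passes from O8 to O5. The reactant is an enol acetate that holds a ketone at the far end of its carbon chain. O8 is bonded to C9, C9 is double-bonded to C2, and C2 is bonded to C7, the carbonyl carbon of the ketone, with O5 as its oxygen. C4 is the carbonyl carbon of the acetyl group and carries a methyl group. C9 and C2 each bear one hydrogen, and C7 carries a cyclopropyl ring. Along the chain the double bonds change places: C9-O8 rises to a double bond, C2-C9 drops to a single bond, C7-C2 rises to a double bond, and O5-C7 drops to a single bond. The product is a new enol acetate, with O5 as the ester oxygen on C7, and C9 is now the carbon of an aldehyde whose oxygen is O8.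

For this reaction's class there is a card (the numbers of one class's reactions, counted together), made from 38 reactions that we computed ourselves; as drawn, each is a 1,5-shift of an acyl group between the two oxygens of an enol ester of a 1,3-dicarbonyl compound; all of them start from an enol formate, acetate or other ester formed at the acetyl group of a 1,3-diketone, or an enol acetate formed at the formyl group of a 3-oxoaldehyde; in all they have 9 to 13 non-hydrogen atoms. The setting: electronic energy, ωB97M-V/def2-TZVP//B3LYP-D3(BJ)/def2-SVP, the gas phase; a barrier is measured from the minimum at the reactant end of the path. From 11.6 kcal/mol to 15.7 kcal/mol run the middle eight tenths of the card's barriers; the median of all is 14.3 kcal/mol. For a member left out, the estimate by the others' median lies 1.5 kcal/mol from its calculated barrier on the mean; it comes within two kcal/mol for 71% of the members. Left out in its turn, this reaction is given 14.3 kcal/mol. This reaction's barrier from the calculation itself is 14.7 kcal/mol. Of the card's barriers eight in ten fill a range, and this one lies inside it. The estimate stands 0.4 kcal/mol too low, which is smaller than the 1.5 kcal/mol that the card errs by on the mean. At the saddle point, O5-C4: between 1.67 Å and 1.77 Å in eight of ten of the card's reactions, 1.74 Å by the card's estimate, 1.75 Å in the calculation; O8-C4: between 1.67 Å and 1.78 Å in eight of ten of the card's reactions, 1.74 Å by the card's estimate, 1.77 Å in the calculation.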